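`O=C(NCc1ccc([S@+:6]([O-])[CH:1]2[CH2:2][CH2:4][N:5]([CH:7]3CCOCC3)[CH2:8][CH2:3]2)cc1)c1cc2ccncc2o1`

Start with the neighbours. On N5 sits a tetrahydropyran ring, attached through its carbon C7, and at the opposite end of the piperidine, on C1, sits a sulfoxide whose sulfur S6 carries a benzene ring. From that benzene ring a methylene and an amide lead away to a furan fused with a pyridine, an arm that ends well away from the piperidine. Here is the compound: `O=C(NCc1ccc([S@+:6]([O-])[CH:1]2[CH2:2][CH2:4][N:5]([CH:7]3CCOCC3)[CH2:8][CH2:3]2)cc1)c1cc2ccncc2o1`.

No bond forms or breaks: this is a piperidine ring leaving its chair. The atoms to watch are C3-C8-N5-C4-C2-C1, the ring itself, with C1 bonded back to C3. The tetrahydropyran on N5 and the sulfoxide on C1 ride along as the ring moves, while C2, C3, C4 and C8 are plain methylene carbons carrying only hydrogens. The source of both geometries and energies is OrbMol v2, a neural network potential.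

The drawing leaves several things open, and I put them to you as questions. Which way does C7 point from N5, axial or equatorial, and which way does S6 point from C1? Is this chair the lower of the pair of chairs? What shape does the ring reach at the end of this path? Does N5 flatten as the ring moves, and how far does the puckering grow? How high is the pass, and how far above the start does the path stop?

Take the substituents first. C7 on N5 is equatorial and S6 on C1 is axial in the starting chair. Whether this chair is the lower of the two was not computed. Now follow the path itself. A chair stands at the start and a twist-boat at the end. The sum of the three bond angles at N5 goes from about 335° in the chair to 331° at the transition state and to about 335° in the twist-boat. The ring's puckering amplitude goes from 0.56 Å in the chair to 0.60 Å at the transition state and to 0.81 Å in the twist-boat.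

Then come the energies. Barriers count from the first minimum, as gas-phase electronic energy, where nothing else is named. Leaving the chair, the ring crosses a saddle point 9.5 kcal/mol above the start in electronic energy and pays 9.7 kcal/mol as the free energy of activation at 298 K (low modes treated after Grimme). The path was traced from a single starting conformer. The end lies 3.7 kcal/mol above the start in electronic energy, and the free energy of the step at 298 K comes to 3.5 kcal/mol. The potential stands in for ωB97M-V in def2-TZVPD. Once in the twist-boat, the ring faces a barrier of 5.8 kcal/mol in electronic energy for the way back. Other ways out of this chair, and the other chair, were not computed.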